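The forecaster could see the structures, the bonds that change, the level, the medium and what was asked, and it could see no number of the calculation. The step as drawn is `[N-:2]=[N+:9]=[O:1].CC(C)[C:8](C)=[CH2:3]>>CC(C)[C@@:8]1(C)[O:1][N:9]=[N:2][CH2:3]1`. The step drawn here, read from left to right, is a 1,3-dipolar cycloaddition of nitrous oxide to an alkene. Partner A is `[N-:2]=[N+:9]=[O:1]`, which bears O1, N2 and N9, and partner B is `[CH2:3]=[C:8](C)C(C)C`, which bears C3 and C8. Partner A is a chain of three atoms with N9 in the middle, and the drawing gives N9 a formal positive charge and N2 a formal negative charge. Partner B is an alkene: C3 is a methylene end, and C8 bears a methyl group and an isopropyl group. Two bonds form, O1-C8 and N2-C3. C8-C3 drops to a single bond, and O1-N9 drops to a single bond. The product is a ring of five atoms, closed through O1, N9, N2, C3 and C8, with N9 and N2 joined by a double bond.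

The forecaster reasoned that partner A would be reluctant to bend toward a cyclic transition state. It reasoned that this bending should cost a good deal of distortion energy. The forecaster concluded that this cost should set the height of the barrier. The forecaster reasoned that O1 would be the electrophilic end of partner A, which is probably a mistake, since in nitrous oxide that end is usually the terminal nitrogen, N2. It expected O1 to attack the carbon best able to carry a partial positive charge, and that carbon should be C8. N2 would then bond to the methylene carbon C3, the open end of the alkene. The forecaster expected the two new bonds to differ. It reasoned that N2-C3 should be further along at the saddle point because C3 would be easy to reach. It reasoned that O1-C8 should stay the longer contact because the methyl and isopropyl groups would stand in the way of O1. The forecaster argued that C8 should also be able to carry the developing positive charge across that longer contact. The forecaster reasoned that the reluctance of partner A to bend should shift the saddle point toward the middle of the path. It concluded that the transition state would be central.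

The calculation now takes these questions in turn. For all that comes next, the level is ωB97M-V/def2-TZVP//B3LYP-D3(BJ)/def2-SVP in the gas phase, the energies are given in electronic energy and a barrier is counted from the separated molecules, unless something else is named. The path has a single stage. The frontier orbitals of the separate partners open the account. Partner B has the HOMO of partner B at -6.7 eV at B3LYP-D3(BJ)/def2-SVP, and partner A has the LUMO of partner A at -0.5 eV at B3LYP-D3(BJ)/def2-SVP. The gap from the HOMO of partner B to the LUMO of partner A at B3LYP-D3(BJ)/def2-SVP, 6.2 eV, is smaller than the gap from the HOMO of partner A to the LUMO of partner B at B3LYP-D3(BJ)/def2-SVP, 9.9 eV. The cost of reaching the transition state splits by partner into distortion and interaction. The 33.8 kcal/mol of electronic energy to distort partner A, the 9.4 kcal/mol of electronic energy to distort partner B and the electronic interaction energy of -21.6 kcal/mol between them add up to the barrier of 21.6 kcal/mol in electronic energy above the separated molecules at B3LYP-D3(BJ)/def2-SVP in the gas phase. The calculation gives the step a barrier of 27.5 kcal/mol above the separated molecules, in electronic energy at ωB97M-V/def2-TZVP//B3LYP-D3(BJ)/def2-SVP in the gas phase. The blind forecast of 30.0 kcal/mol for the barrier in electronic energy above the separated molecules at ωB97M-V/def2-TZVP//B3LYP-D3(BJ)/def2-SVP in the gas phase was 2.5 kcal/mol too high. The ring product comes with a reaction energy of -14.7 kcal/mol between the separate, relaxed molecules of the two sides, in electronic energy at ωB97M-V/def2-TZVP//B3LYP-D3(BJ)/def2-SVP in the gas phase.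

The geometry of the saddle point is the next question, beginning at the nitrogen end of the ring closure. The optimised structure has an N2-C3 distance of 2.00 Å at the transition state. The forecast of 2.10 Å for N2-C3 was 0.10 Å too long, which counts as a hit. At the oxygen end, the same structure has an O1-C8 distance of 2.18 Å. The forecast of 2.30 Å for O1-C8 was 0.12 Å too long, which counts as a hit. The ring product has an O1-C8 distance of 1.46 Å at the product end of the path and an N2-C3 distance of 1.47 Å.

The bond orders are of Wiberg's kind, in the IAO basis, at B3LYP-D3(BJ)/def2-SVP. At the saddle point, the bond order of O1-C8 at the transition state, 0.28, is smaller than that of N2-C3, 0.45. O1-C8 has covered 31% of the way to its product bond order at the transition state, and N2-C3 has covered 45% of the way to its product bond order. The two forming bonds have made 38% of their change in bond order on average. The same structure has a synchronicity of 0.81 at the transition state. Among the bonds present in the reactants, it shows an O1-N9 bond order of 1.39 at the transition state, a C8-C3 bond order of 1.47 and an N2-N9 bond order of 2.09. On the place of the saddle point along the path, the blind forecast that the transition state would be central does not hold: the saddle point is early.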